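`[Cl:4][C:1][Cl:2].C[C:3]#[C:9]C(F)F`

What can be read off the drawing before anything is computed? C1 is the carbene carbon of `[Cl:4][C:1][Cl:2]`, and it carries two chlorines. C3 and C9 are the carbons of the triple bond in `C[C:3]#[C:9]C(F)F`: a methyl group sits on C3 and a difluoromethyl group on C9. The new bonds are C1-C3 and C1-C9. C3-C9 is drawn as a triple bond in the alkyne and as a double bond in the product. The product `CC1=C(C(F)F)C1(Cl)Cl` holds a three-membered ring.

The step drawn here, read from left to right, is an addition of a singlet carbene to an alkyne (a cyclopropene forms).

What should such a step cost, judged from these structures alone? The forecaster reasoned that the two chlorines would blunt the electrophilicity of the carbene. It argued that the difluoromethyl group would make the triple bond harder to attack. The forecaster expected a barrier above that of an electron-rich alkene. And what should the step release? The forecaster reasoned that trading one pi bond for two new carbon-carbon bonds should release a good deal of energy. It expected the small ring of the product to temper that gain.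

Before any height can be judged, what exactly is being counted? Unless something else is named, an energy here is an electronic energy at ωB97M-V/def2-TZVP on geometries from B3LYP-D3(BJ)/def2-SVP in the gas phase, and a barrier is counted from the complex of the two partners.

How high is the saddle point, then? The calculation places it at a 5.0 kcal/mol barrier in electronic energy above the complex of the two partners at ωB97M-V/def2-TZVP//B3LYP-D3(BJ)/def2-SVP in the gas phase. The blind forecast of 12.0 kcal/mol for the barrier in electronic energy above the complex of the two partners at ωB97M-V/def2-TZVP//B3LYP-D3(BJ)/def2-SVP in the gas phase came out 7.0 kcal/mol too high.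

And what separates the two ends of the path? Here the calculation arrives at a reaction energy in electronic energy between the minima at the two ends of the path at ωB97M-V/def2-TZVP//B3LYP-D3(BJ)/def2-SVP in the gas phase that comes to -63.9 kcal/mol. On that gap, the blind forecast of -40.0 kcal/mol for the reaction energy in electronic energy between the minima at the two ends of the path at ωB97M-V/def2-TZVP//B3LYP-D3(BJ)/def2-SVP in the gas phase came out 23.9 kcal/mol too high.

Is the barrier one number, though? Each kind of energy has to be asked in turn. Zero-point energy comes first, with a 5.2 kcal/mol barrier in electronic energy with zero-point energy above the complex of the two partners at ωB97M-V/def2-TZVP//B3LYP-D3(BJ)/def2-SVP in the gas phase. Going from electronic energy to electronic energy with zero-point energy at B3LYP-D3(BJ)/def2-SVP in the gas phase moves the barrier, counted from the complex of the two partners, by 0.2 kcal/mol, which counts as about the same.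

Enthalpy comes next, with a 4.3 kcal/mol barrier in enthalpy above the complex of the two partners at ωB97M-V/def2-TZVP//B3LYP-D3(BJ)/def2-SVP in the gas phase. Going from electronic energy to enthalpy at B3LYP-D3(BJ)/def2-SVP in the gas phase moves the barrier, counted from the complex of the two partners, by 0.7 kcal/mol, which counts as about the same.

What does free energy say? The calculation yields an 8.3 kcal/mol barrier in free energy (harmonic, 1 atm) above the complex of the two partners at ωB97M-V/def2-TZVP//B3LYP-D3(BJ)/def2-SVP in the gas phase. Going from electronic energy to free energy (harmonic, 1 atm) at B3LYP-D3(BJ)/def2-SVP in the gas phase raises the barrier, counted from the complex of the two partners, by 3.3 kcal/mol.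

How much hangs on the treatment of the low modes? The answer here is a 6.9 kcal/mol barrier in free energy (low modes after Grimme, 1 atm) above the complex of the two partners at ωB97M-V/def2-TZVP//B3LYP-D3(BJ)/def2-SVP in the gas phase. Going from electronic energy to free energy (low modes after Grimme, 1 atm) at B3LYP-D3(BJ)/def2-SVP in the gas phase raises the barrier, counted from the complex of the two partners, by 1.8 kcal/mol.

One reference remains to be checked. The standard state of a free energy for dissolved species is the reference concentration at which every species is taken to stand. Referred to that state, the two free energies read as an 8.3 kcal/mol barrier in free energy (harmonic, 1 M) above the complex of the two partners at ωB97M-V/def2-TZVP//B3LYP-D3(BJ)/def2-SVP in the gas phase and a 6.9 kcal/mol barrier in free energy (low modes after Grimme, 1 M) above the complex of the two partners at ωB97M-V/def2-TZVP//B3LYP-D3(BJ)/def2-SVP in the gas phase.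

Does the height also depend on the method used for the energy? The geometries can stay fixed while the method varies. With the saddle point and the minima on both sides kept as optimised at B3LYP-D3(BJ)/def2-SVP, the barrier in electronic energy above the complex of the two partners in the gas phase comes to 2.2 kcal/mol at B3LYP-D3(BJ)/def2-SVP, 4.3 kcal/mol at M06-2X/def2-TZVP, 1.5 kcal/mol at PBE0-D3(BJ)/def2-TZVP, 5.6 kcal/mol at ωB97X-D/def2-TZVP and 5.0 kcal/mol at ωB97M-V/def2-TZVP.

Which way does each method move from the level of the geometries? For the first, going from B3LYP-D3(BJ)/def2-SVP to M06-2X/def2-TZVP//B3LYP-D3(BJ)/def2-SVP, in electronic energy in the gas phase, raises the barrier, counted from the complex of the two partners, by 2.1 kcal/mol. Next, going from B3LYP-D3(BJ)/def2-SVP to PBE0-D3(BJ)/def2-TZVP//B3LYP-D3(BJ)/def2-SVP, in electronic energy in the gas phase, moves the barrier, counted from the complex of the two partners, by 0.7 kcal/mol, which counts as about the same. Finally, going from B3LYP-D3(BJ)/def2-SVP to ωB97X-D/def2-TZVP//B3LYP-D3(BJ)/def2-SVP, in electronic energy in the gas phase, raises the barrier, counted from the complex of the two partners, by 3.4 kcal/mol.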